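The question is which carbon of the alkyne `C[C:6]#[C:3]Br` joins the diazo carbon of `COC(=O)[C:7](C)=[N+:9]=[N-:5]`, and what the calculation gives for the two orientations.

In the diazo compound, C7 carries a methyl group and the ester group and is bonded to N9, with N5 at the end of the chain. In the alkyne, C3 carries the bromine and C6 carries a methyl group. Each orientation joins C7 to one alkyne carbon and N5 to the other. Either way, the product is a five-membered ring holding two adjacent nitrogens.

The path called bromo-bearing carbon at nitrogen is `COC(=O)[C:7](C)=[N+:9]=[N-:5].C[C:6]#[C:3]Br>>COC(=O)[C@:7]1(C)[N:9]=[N:5][C:3](Br)=[C:6]1C`; here C7-C6 and N5-C3 form. The path called bromo-bearing carbon at carbon is `COC(=O)[C:7](C)=[N+:9]=[N-:5].C[C:6]#[C:3]Br>>COC(=O)[C@@:7]1(C)[N:9]=[N:5][C:6](C)=[C:3]1Br`; here C7-C3 and N5-C6 form. On both paths, C7-N9 drops to a single bond and C3-C6 drops to a double bond.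

The forecaster reasoned that C7 was the nucleophilic end of the diazo compound and that N5 was the less reactive end. Bromine should polarize the triple bond and leave C3 as the more electrophilic carbon, while the methyl group should leave C6 as the more electron-rich one, though the forecaster was probably mistaken about the methyl group, which normally pushes π density toward the far carbon, C3. The forecaster argued that the best electronic match would pair C7 with C3 and leave C6 to N5. The forecaster thought that this pairing would also spare the lone pairs of N5 a repulsion against those of the bromine. The forecaster expected that the bromo-bearing carbon at carbon path would have the lower barrier.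

Now the energies. What follows is electronic energy at ωB97M-V/def2-TZVP on geometries from B3LYP-D3(BJ)/def2-SVP in the gas phase wherever nothing else is named, with each barrier counted from the separated molecules. The blind forecast that the bromo-bearing carbon at carbon path would have the lower barrier does not hold: the barrier in electronic energy above the separated molecules at ωB97M-V/def2-TZVP//B3LYP-D3(BJ)/def2-SVP in the gas phase on the bromo-bearing carbon at carbon path, 17.7 kcal/mol, and that on the bromo-bearing carbon at nitrogen path, 18.5 kcal/mol, are about the same.

Next, each transition state. At both saddle points the ester carbonyl group is s-trans to the reacting C7-N9 double bond, and the reacting atoms form a ring of five atoms in each. The bond orders are of Wiberg's kind, in the IAO basis, at B3LYP-D3(BJ)/def2-SVP. One saddle point shows 2.34 Å for C7-C6 and 2.22 Å for N5-C3 at the transition state of the bromo-bearing carbon at nitrogen path. On average the two forming bonds stand at 26% of their change in bond order. The other shows 2.29 Å for C7-C3 and 2.27 Å for N5-C6 at the transition state of the bromo-bearing carbon at carbon path. On average the two forming bonds stand at 25% of their change in bond order.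

As for the gap between the two barriers, the barrier in electronic energy above the separated molecules at ωB97M-V/def2-TZVP//B3LYP-D3(BJ)/def2-SVP in the gas phase of the bromo-bearing carbon at nitrogen path and that of the bromo-bearing carbon at carbon path lie 0.8 kcal/mol apart, which counts as about the same. The bromo-bearing carbon at carbon path and the bromo-bearing carbon at nitrogen path lie too close to name a winner.

On the balance between the two forming bonds, the synchronicity at the transition state of the bromo-bearing carbon at nitrogen path, 0.99, is larger than that at the transition state of the bromo-bearing carbon at carbon path, 0.93. On position along the path, the transition state is early in both paths.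

On the product side, the calculation comes to a reaction energy of -53.8 kcal/mol in electronic energy between the separate, relaxed molecules of the two sides at ωB97M-V/def2-TZVP//B3LYP-D3(BJ)/def2-SVP in the gas phase on the bromo-bearing carbon at nitrogen path. For the other orientation it comes to a reaction energy of -54.8 kcal/mol in electronic energy between the separate, relaxed molecules of the two sides at ωB97M-V/def2-TZVP//B3LYP-D3(BJ)/def2-SVP in the gas phase on the bromo-bearing carbon at carbon path.

Finally, the barrier in electronic energy above the separated molecules at B3LYP-D3(BJ)/def2-SVP in the gas phase on the bromo-bearing carbon at carbon path, 13.7 kcal/mol, and that on the bromo-bearing carbon at nitrogen path, 14.6 kcal/mol, are about the same.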